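Which groups sit on the reacting atoms? You read them off the drawing: `[CH2:3]=[S+:9][O-:7].CO[CH:4]=[CH2:2]>>CO[C@@H:4]1[O:7][S:9][CH2:3][CH2:2]1`. The step drawn here, read from left to right, is a 1,3-dipolar cycloaddition of a sulfine (a thiocarbonyl oxide) to an alkene. Take the sulfine `[CH2:3]=[S+:9][O-:7]`: C3 is a methylene end with two hydrogens, double-bonded to S9, and S9 holds O7, with the formal plus charge on S9 and the formal minus charge on O7. Now the alkene `[CH2:2]=[CH:4]OC`: C2 is a methylene end as well, and C4 carries one hydrogen and the methoxy group, whose oxygen is bonded directly to C4. Which bonds change? C3-C2 forms between the two methylene ends, and O7-C4 forms at the carbon with the methoxy group. C3-S9 drops to a single bond, and C2-C4 drops to a single bond. And what do you get? The product `CO[C@H:4]1[CH2:2][CH2:3][S:9][O:7]1`: a ring of five atoms, free of formal charges, with C4 a stereocentre as drawn.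

The geometries are those optimised in the gas phase, and a solvent model enters by single-point energies on them; one level serves throughout, B3LYP-D3(BJ)/def2-SVP, and the energies are electronic; as its zero a barrier has the separated molecules. This step's barrier stands at 3.2 kcal/mol in the gas phase and at 4.2 kcal/mol in a conductor-like polarizable continuum model of acetonitrile, a shift of +1.0 kcal/mol with the change of medium. Taking the 492 counted steps of the class together, the median shift of the barrier is +2.5 kcal/mol; eight of ten lie between +1.2 kcal/mol and +3.6 kcal/mol; this step is one of the counted; it lies below that span. With a further step of the class in view, to get the barrier in the conductor-like model of acetonitrile, add 2.5 kcal/mol to the one in the gas phase, plus or minus 1.3 kcal/mol, the farthest that the span runs from its median; such a margin leaves the continuum model's own error aside; more than half of the median shift is margin here (1.3 kcal/mol of 2.5 kcal/mol): the direction carries to a further step, the size much less so. Taking this step as the case, 3.2 kcal/mol plus 2.5 kcal/mol is 5.7 kcal/mol; the barrier computed in the conductor-like model of acetonitrile is 4.2 kcal/mol, so that 1.5 kcal/mol lies between the two, outside the margin; without the 2.5 kcal/mol of the rule the gap is 1.0 kcal/mol, the smaller of the two: here the 2.5 kcal/mol takes the estimate further off. The def2-SVP basis is too small for the bonds of oxidised sulfur. With the geometries unchanged, a better level, ωB97M-V/def2-TZVP, gives this step a gas-phase barrier of 14.4 kcal/mol.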